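In `CC/[CH:5]=[CH:3]/[CH2:6][SiH:7](C)C>>CC[C@H:5]([CH:3]=[CH2:6])[SiH:7](C)C`, the silicon atom Si7 carries one hydrogen and two methyl groups, and its fourth bond runs to the methylene carbon C6. Next to C6 stands C3, which bears one hydrogen and is joined by a double bond to C5. C5 bears one hydrogen and an ethyl group. The reactant is an open-chain alkene with a dimethylsilyl group on its allylic methylene, and the ethyl group sits on the alkene carbon at the other end of the three-carbon unit C6, C3, C5. Si7-C6 breaks and Si7-C5 forms in the same step, and the silyl group passes across that unit from C6 to C5. C3-C5 drops to a single bond and C6-C3 rises to a double bond. The product is a terminal alkene in which C5, a stereocentre as drawn, now bears silicon along with its ethyl group and hydrogen, and C6 is a methylene end bonded to C3 alone.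

Of this reaction's class 33 reactions are computed by us and summarised on a card (the numbers of one class's reactions, counted together); each is, as drawn, a 1,3-silyl shift of an allylsilane; these reactions all start from an (E)- or (Z)-3-substituted allylsilane with three hydrogens on silicon, an (E)-3-substituted allyldimethylsilane, or an (E)-crotylsilane with two hydrogens and an aryl or tert-butyl group on silicon. Energies are electronic energies at ωB97M-V/def2-TZVP//B3LYP-D3(BJ)/def2-SVP in the gas phase; a barrier counts from the minimum at the reactant end of the path. The barriers on the card centre on a median of 47.1 kcal/mol and, for eight of ten, stay between 45.4 kcal/mol and 49.9 kcal/mol. As an estimate for a member left out, the median of the others has a mean absolute error of 1.8 kcal/mol; for 76% of the members it lies within two kcal/mol. Made without this reaction, the estimate is 47.0 kcal/mol. The calculation on this reaction itself puts the barrier at 49.0 kcal/mol. This reaction's barrier falls inside the span of eight of ten of the card's barriers. The estimate is 2.0 kcal/mol too low; this miss is about as large as the card's mean error, 1.8 kcal/mol. At the saddle point, for Si7-C5 the card's middle eight tenths run from 2.29 Å to 2.40 Å, the card's estimate is 2.36 Å, the calculated length 2.35 Å; for Si7-C6 the card's middle eight tenths run from 2.33 Å to 2.49 Å, the card's estimate is 2.39 Å, the calculated length 2.35 Å.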